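`CO[C:1](C)=[C:4]=O.CC(F)=[C:2]=[O:7]`

In the drawing, C1 bears a methoxy group and a methyl group, and the unlabelled carbon doubly bonded to C2 bears a methyl group and a fluorine atom: `CO[C:1](C)=[C:4]=O.CC(F)=[C:2]=[O:7]>>CO[C@:1]1(C)[C:4](=O)[O:7]/[C:2]1=C(\C)F`. As drawn, from left to right, this step is a [2+2] cycloaddition of two ketenes to a 4-alkylidene beta-lactone (the diketene type). One ketene has C4 as its central carbon, doubly bonded to C1 on one side and to an unlabelled oxygen on the other. The second ketene has C2 as its central carbon, doubly bonded to the carbon that holds the fluorine atom and to O7. The product is one molecule with a four-membered ring of three carbons and one oxygen, running C1, C4, O7, C2. Two bonds form: C1-C2 links the two ketenes through carbon, and C4-O7 links them through oxygen. C1-C4 drops to a single bond, and C2-O7 drops to a single bond. In the product, C4 is a carbonyl carbon bonded to C1 and O7. C2 carries a double bond to the ring's outside, to the carbon with the methyl group and the fluorine atom. C1 is a stereocentre, with methoxy, methyl, C2 and C4 as its four different groups.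

The two levels differ in how the energy is computed, not in the structures: the geometries are those of B3LYP-D3(BJ)/def2-SVP; the energies are electronic, in the gas phase; reaction energies are differences between the separate, relaxed molecules of the two sides. The reaction energy of this step is -52.7 kcal/mol at B3LYP-D3(BJ)/def2-SVP, -45.8 kcal/mol at B3LYP-D3(BJ)/def2-TZVP, a shift of +6.9 kcal/mol. In this class, with 134 steps counted, the median shift is +6.4 kcal/mol, with eight of ten between +5.9 kcal/mol and +7.2 kcal/mol; not among those counted, this step lies inside that span. On a further step of the class, its reaction energy at B3LYP-D3(BJ)/def2-SVP plus 6.4 kcal/mol stands for the one at B3LYP-D3(BJ)/def2-TZVP, usually to within 0.8 kcal/mol, that span's farthest reach from its median; the margin is on the shift between the two levels alone, not on how accurate either level is. For this step the rule yields -52.7 kcal/mol plus 6.4 kcal/mol, that is -46.3 kcal/mol, against -45.8 kcal/mol at B3LYP-D3(BJ)/def2-TZVP; the difference, 0.5 kcal/mol, is inside the margin.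

How often such an estimate holds was counted on some computed cases of the class; for further cases it may hold less often.

This step's reaction energy is better taken from ωB97M-V/def2-TZVP, which on the same geometries gives -54.0 kcal/mol.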